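`[CH:9]#[N+:4][CH2-:2].CO/[CH:8]=[CH:5]/C=O`

Look at C9-C5 and C2-C8, the two bonds you have to make in `[CH:9]#[N+:4][CH2-:2].CO/[CH:8]=[CH:5]/C=O>>CO[C@@H:8]1[CH2:2][N:4]=[CH:9][C@H:5]1C=O`. The step drawn here, read from left to right, is a 1,3-dipolar cycloaddition of a nitrile ylide to an alkene. What is each molecule? One is the ylide `[CH:9]#[N+:4][CH2-:2]`: C9 carries one hydrogen and a triple bond to N4, N4 carries the formal positive charge, and C2 is a methylene end with the formal negative charge. The other is the alkene `CO/[CH:8]=[CH:5]/C=O`. What sits at its reacting atoms? C8 carries a methoxy group and C5 an aldehyde group, and the two groups stand trans across the double bond. And that double bond? C5-C8 drops to a single bond. What is new in `CO[C@@H:8]1[CH2:2][N:4]=[CH:9][C@H:5]1C=O`? You get a five-membered ring, closed by the two new bonds, with a double bond between N4 and C9 and no formal charges. Barriers from the separated molecules, in electronic energy, in the gas phase, on geometries optimised at B3LYP-D3(BJ)/def2-SVP. From B3LYP/def2-SVP to B3LYP-D3(BJ)/def2-SVP this step's barrier goes from 12.3 kcal/mol to 5.6 kcal/mol: by -6.7 kcal/mol. Over 105 steps of the class, computed alike, that change has a median of -7.1 kcal/mol; its middle eight tenths run from -8.1 kcal/mol to -6.3 kcal/mol: this step lies inside that span. Take the barrier at B3LYP/def2-SVP of a next step computed alike and add the median of its class; the barrier at B3LYP-D3(BJ)/def2-SVP should lie within 1.0 kcal/mol of that: eight of ten or more of the counted steps lay inside. This step's own barriers, 12.3 kcal/mol at B3LYP/def2-SVP and 5.6 kcal/mol at B3LYP-D3(BJ)/def2-SVP, differ by 6.7 kcal/mol; the class's median added gives a sum of 5.2 kcal/mol, 0.4 kcal/mol away: within the allowance. This step belongs to the 105 steps counted.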